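Question: follow the step `CC(=O)c1ccc([C:2]#[N+:8][CH2-:7])cc1.C[N:9]=[CH2:5]>>CC(=O)c1ccc([C:2]2=[N:8][CH2:7][N:9](C)[CH2:5]2)cc1` from the reactant end to the product end, and say where its transition state lies, how high its barrier is and how far the new bonds have come there.

Answer: two bonds have to be made, C2-C5 and C7-N9, and the drawing marks none as breaking. C5-N9 drops to a single bond, and C2-N8 drops from a triple to a double bond. In `[CH2-:7][N+:8]#[C:2]c1ccc(C(C)=O)cc1`, C2 carries the benzene ring, whose acetyl group stands para to it, and C2 is triply bonded to N8. N8 holds the formal positive charge and is joined to C7, a methylene carbon with the formal negative charge. N8 stands between C2 and C7, and it stays bonded to both of them in the drawn product. In `[CH2:5]=[N:9]C`, C5 is a methylene carbon doubly bonded to N9, and N9 carries a methyl group. C2 and C7 are the two ends of the unit that reacts in the one molecule, while C5 and N9 are the two ends in the other. The product `CC(=O)c1ccc([C:2]2=[N:8][CH2:7][N:9](C)[CH2:5]2)cc1` holds a new five-membered ring and no formal charge. Read round that ring, the atoms run C2, N8, C7, N9, C5 and back to C2.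

The step drawn here, read from left to right, is a 1,3-dipolar cycloaddition of a nitrile ylide to an imine.

Now the path. Unless something else is named, an energy here is an electronic energy at B3LYP-D3(BJ)/def2-SVP in the gas phase and a barrier is counted from the complex of the two partners. By bond order is meant the Wiberg bond order in the IAO basis. The atoms to watch are C2 and C5 in one pair, C7 and N9 in the other. 1% into the stretch of the path in which the bonds change, the electronic energy at B3LYP-D3(BJ)/def2-SVP in the gas phase stands at 5.3 kcal/mol above the complex of the two partners; C2-C5 is 2.74 Å long (bond order 0.07), C7-N9 is 2.96 Å long (0.04).

Where does the transition state lie? The transition state lies at 44% of the stretch of the path in which the bonds change.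

What separates C2 from C5 and C7 from N9 there? 44% into the stretch of the path in which the bonds change, the electronic energy at B3LYP-D3(BJ)/def2-SVP in the gas phase stands at 9.6 kcal/mol above the complex of the two partners; C2-C5 is 2.34 Å long (bond order 0.28), C7-N9 is 2.36 Å long (0.23).

How high is the barrier to this point? In the calculation the climb amounts to a 9.6 kcal/mol barrier in electronic energy above the complex of the two partners at B3LYP-D3(BJ)/def2-SVP in the gas phase, beside a 10.5 kcal/mol barrier in electronic energy above the complex of the two partners at ωB97M-V/def2-TZVP//B3LYP-D3(BJ)/def2-SVP in the gas phase.

How far have the two new bonds come at this point? The two forming bonds have made 25% of their change in bond order at the transition state, on average: by that measure (under 40% early, over 60% late) it is early; where it lies on the way, in per cent of the stretch, is another measure.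

The path has a single stage.

Beyond the saddle point, the same four atoms C2, C5, C7 and N9 are the ones to read. 97% into the stretch of the path in which the bonds change, the electronic energy at B3LYP-D3(BJ)/def2-SVP in the gas phase stands at 39.6 kcal/mol below the complex of the two partners; C2-C5 is 1.75 Å long (bond order 0.89), C7-N9 is 1.54 Å long (0.95).

The point at 97% of that stretch is not the path's end: its energy stands 18.7 kcal/mol above the minimum at the product end of the path. The calculation puts the whole step at a -58.3 kcal/mol reaction energy in electronic energy between the minima at the two ends of the path at B3LYP-D3(BJ)/def2-SVP in the gas phase.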